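`CO[B:7](OC)[CH2:2][CH:6]=[CH2:4].C[CH:9]=[O:8]`

Two methoxy groups and an allyl chain sit on B7, and a methyl group and a hydrogen sit on the carbonyl carbon C9: `CO[B:7](OC)[CH2:2][CH:6]=[CH2:4].C[CH:9]=[O:8]>>CO[B:7](OC)[O:8][C@H:9](C)[CH2:4][CH:6]=[CH2:2]`. The step drawn here, read from left to right, is an allylboration of an aldehyde.

What are the two molecules? The boron compound is the dimethyl ester of allylboronic acid, `[CH2:4]=[CH:6][CH2:2][B:7](OC)OC`. Its boron atom B7 bears three substituents: two methoxy oxygens and the methylene carbon C2. C2 is joined to C6, and C6 carries a double bond to the methylene end C4. The other molecule is acetaldehyde, `C[CH:9]=[O:8]`, with its double bond between C9 and O8. Neither molecule carries a formal charge.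

Which bonds are made and lost outright? Two bonds form and one breaks. C4-C9 forms, joining the methylene end of the allyl chain to the carbonyl carbon. B7-O8 forms, joining boron to the carbonyl oxygen. C2-B7 breaks, so the allyl chain leaves boron at the carbon by which it was attached.

What becomes of the double bonds? C4-C6 drops to a single bond. C6-C2 rises to a double bond. O8-C9 drops to a single bond.

What is new in the product, `[CH2:2]=[CH:6][CH2:4][C@@H:9](C)[O:8][B:7](OC)OC`? C9 is now a stereocentre bearing O8, the methyl group, a hydrogen and C4, and B7 bears three oxygens.

Which atoms take part at the saddle point? At the transition state, the reacting atoms B7, C2, C6, C4, C9 and O8 form a ring of six atoms, in a boat shape.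

Electronic energies in the gas phase, barriers from the separated molecules; both levels on geometries from B3LYP-D3(BJ)/def2-SVP. The barrier of this step: 6.1 kcal/mol at B3LYP-D3(BJ)/def2-SVP; 12.2 kcal/mol at B3LYP-D3(BJ)/def2-TZVP; the move, +6.1 kcal/mol. Over 56 steps of the class, computed alike, that change has a median of +6.8 kcal/mol; its middle eight tenths run from +5.6 kcal/mol to +8.1 kcal/mol: this step lies inside that span. What to allow for on a next step of this class computed alike: 1.3 kcal/mol around the barrier at B3LYP-D3(BJ)/def2-SVP with the class's median added, as in eight of ten or more of these steps. Tried on this step: 12.9 kcal/mol expected, 12.2 kcal/mol found at B3LYP-D3(BJ)/def2-TZVP: off by 0.7 kcal/mol, inside the allowance.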